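In the reaction as drawn, chlorine and the ring oxygen sit on a reacting carbon of the furan, and a cyano group sits on each reacting carbon of the alkene: `Cl[c:9]1o[cH:6][cH:7][cH:1]1.N#C/[CH:5]=[CH:3]/C#N>>N#C[C@H:5]1[C@@:9]2(Cl)O[C@H:6]([CH:7]=[CH:1]2)[C@@H:3]1C#N`. The step drawn here, read from left to right, is a Diels-Alder reaction. One molecule is a chlorofuran, a five-membered ring of one oxygen and four carbons. Its oxygen is bonded to C9 and C6. C9 bears chlorine and is double-bonded to C1, while C6 bears hydrogen and is double-bonded to C7. C1 and C7 each bear hydrogen and are joined by a single bond. The other molecule is an alkene with its two cyano groups drawn trans across the C5-C3 double bond, and C5 and C3 each bear one hydrogen. C9-C5 forms, and C6-C3 forms in the same step. C9-C1 drops to a single bond, C7-C6 drops to a single bond, and C5-C3 drops to a single bond, whereas C1-C7 rises to a double bond. The product has a new six-membered carbon ring bridged by the oxygen. C9 now bears chlorine, oxygen, C1 and C5; C6 bears hydrogen, oxygen, C7 and C3. In this class two molecules meet at the saddle point; level, geometries and harmonic frequencies: B3LYP-D3(BJ)/def2-SVP, gas phase; both barriers count from the separated molecules. Zero-point energy is what a molecule's vibrations keep at absolute zero; a barrier takes in its change from starting point to saddle point. In electronic energy the barrier is 13.8 kcal/mol, with zero-point energy 15.0 kcal/mol: this step's correction comes to +1.2 kcal/mol. +1.7 kcal/mol is the median correction over 3,922 of the class's steps, and +1.3 kcal/mol to +2.1 kcal/mol holds four in five of them; the step told here lies under that range. With 1.7 kcal/mol added, the electronic barrier met the barrier with zero-point energy within 0.4 kcal/mol in at least four of five counted steps; the same serves for a further step of the class. For this step the sum is 15.5 kcal/mol, the computed barrier 15.0 kcal/mol: a gap of 0.5 kcal/mol, outside the margin.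

How often such an estimate holds was counted on some computed cases of the class; for further cases it may hold less often.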